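In `FC(F)(F)[C:1]1=[C:8](C(F)(F)F)[C@@H:6]2O[C@H:2]1[CH:7]=[CH:9]2` an oxygen bridge joins C2 and C6, C1 and C8 each carry a trifluoromethyl group, and C2 and C6 each bear a hydrogen. The partner `FC(F)(F)[C:1]1=[C:8](C(F)(F)F)[C@@:6]2(c3ccncc3)O[C@@H:2]1[CH:7]=[CH:9]2` differs in one group: the hydrogen on C6 gives way to a 4-pyridyl ring, while C2 keeps its hydrogen. Two bonds break, C6-C8 and C2-C1, to give the alkyne `FC(F)(F)C#CC(F)(F)F` and a furan, `c1ccoc1` for the hydrogen member and `c1coc(-c2ccncc2)c1` for the 4-pyridyl member. The group that varies sits on an atom that loses a bond in this step.

From the structures one would expect the group on C6 to act directly on the reaction. The forecaster reasoned that C6 would change from a tetrahedral carbon into a furan carbon. It reasoned that an aryl ring on C6 could conjugate with the developing furan system at the transition state, and that a hydrogen would offer no such stabilization. The forecaster assumed that the reactant would gain nothing comparable from the ring. The forecaster expected the electron-poor character of the pyridyl ring to work slightly against this. The forecaster concluded that the 4-pyridyl member would have the lower barrier, and it guessed a size for the gap.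

What follows is electronic energy at ωB97M-V/def2-TZVP on geometries from B3LYP-D3(BJ)/def2-SVP in the gas phase wherever nothing else is named, with each barrier counted from the reactant at its lowest located minimum. The blind forecast that the 4-pyridyl member would have the lower barrier holds: the barrier in electronic energy above the reactant at its lowest located minimum at ωB97M-V/def2-TZVP//B3LYP-D3(BJ)/def2-SVP in the gas phase for the 4-pyridyl member, 35.9 kcal/mol, is lower than that for the hydrogen member, 37.9 kcal/mol. On the size of the effect, the barrier in electronic energy above the reactant at its lowest located minimum at ωB97M-V/def2-TZVP//B3LYP-D3(BJ)/def2-SVP in the gas phase of the 4-pyridyl member lies 2.0 kcal/mol below that of the hydrogen member. The blind forecast of 1.5 kcal/mol for the gap by which the 4-pyridyl member would lie below the other, both barriers taken in electronic energy above the reactant at its lowest located minimum at ωB97M-V/def2-TZVP//B3LYP-D3(BJ)/def2-SVP in the gas phase, came out 0.5 kcal/mol too small, which counts as a hit.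

The two transition states can now be read bond by bond. Charges are IAO charges and bond orders are Wiberg bond orders in the IAO basis, at B3LYP-D3(BJ)/def2-SVP. The varied group stands on C6, and the bond to ask about at that atom is C6-C8. The share of its change in bond order that C6-C8 has made at the transition state of the hydrogen member, 62%, is smaller than that at the transition state of the 4-pyridyl member, 70%. The other breaking bond, C2-C1, stands at the far end of the oxygen bridge. For this bond, the share of its change in bond order that C2-C1 has made at the transition state of the 4-pyridyl member, 54%, is smaller than that at the transition state of the hydrogen member, 62%. Within the hydrogen member, C2-C1 and C6-C8 are about equally far along at the transition state of the hydrogen member. Along the path as a whole, the transition state is late in both members.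

At C6 itself, the charge on C6 at the transition state of the hydrogen member, 0.06 e, is more negative than that at the transition state of the 4-pyridyl member, 0.21 e. Elsewhere among the reacting carbons, the two members are about the same in the charge on C2, the charge on C1 and the charge on C8, all at the transition state. Where the step ends, the reaction energy in electronic energy between the separate, relaxed molecules of the two sides at ωB97M-V/def2-TZVP//B3LYP-D3(BJ)/def2-SVP in the gas phase for the 4-pyridyl member, 23.0 kcal/mol, is lower than that for the hydrogen member, 25.8 kcal/mol. Finally, the barrier in electronic energy above the reactant at its lowest located minimum at B3LYP-D3(BJ)/def2-SVP in the gas phase for the hydrogen member, 32.3 kcal/mol, is higher than that for the 4-pyridyl member, 28.8 kcal/mol.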